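A: On the left of `C[S:1][O:6][C:7]1([C:2]#[C:4]CC#N)CCC1>>C[S@@:1](=[O:6])[C:4](CC#N)=[C:2]=[C:7]1CCC1`, S1 carries a methyl group and is bonded to O6. O6 is bonded to C7, a carbon of a four-membered ring, and C7 also carries the alkyne carbon C2. The other alkyne carbon, C4, bears a methylene group with the cyano group on it.

B: And on the right?

A: S1 is bonded to C4 and O6 and still carries the methyl group. C4-S1 forms and C7-O6 breaks. O6-S1 rises to a double bond and C2-C7 gains double-bond character. C4-C2 is drawn triple on the left and double on the right.

B: What is the name of the step?

A: The step drawn here, read from left to right, is a [2,3]-sigmatropic rearrangement of a propargylic sulfenate to an allenyl sulfoxide.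

B: Which atoms make up the saddle point's ring?

A: At the saddle point the reacting atoms form a ring of five atoms: S1, O6, C7, C2 and C4. That saddle point and the minima on both sides were optimised at B3LYP-D3(BJ)/def2-SVP. Every other level here is a single point on those geometries.

B: How high is the barrier at the geometry's own level?

A: Here the level is B3LYP-D3(BJ)/def2-SVP in the gas phase, energies are told in electronic energy and a barrier is measured from the reactant at its lowest located minimum, save where something else is named. For this step the calculation finds a 19.2 kcal/mol barrier above the reactant at its lowest located minimum, in electronic energy at B3LYP-D3(BJ)/def2-SVP in the gas phase.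

B: And the single points, one level after the other?

A: The first single point gives the step a 20.6 kcal/mol barrier above the reactant at its lowest located minimum, in electronic energy at B3LYP/6-31G(d)//B3LYP-D3(BJ)/def2-SVP in the gas phase. The second gives it a 24.1 kcal/mol barrier above the reactant at its lowest located minimum, in electronic energy at M06-2X/6-311+G(d,p)//B3LYP-D3(BJ)/def2-SVP in the gas phase.

B: What about the reaction energies, in the same order?

A: The step carries a 5.0 kcal/mol reaction energy between the reactant and the product, each at its lowest located minimum, in electronic energy at B3LYP-D3(BJ)/def2-SVP in the gas phase. The first single point has a 3.0 kcal/mol reaction energy between the reactant and the product, each at its lowest located minimum, in electronic energy at B3LYP/6-31G(d)//B3LYP-D3(BJ)/def2-SVP in the gas phase. The second has a 9.3 kcal/mol reaction energy between the reactant and the product, each at its lowest located minimum, in electronic energy at M06-2X/6-311+G(d,p)//B3LYP-D3(BJ)/def2-SVP in the gas phase.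

B: How large is each shift of the barrier against the geometry's own level?

A: Going from B3LYP-D3(BJ)/def2-SVP to B3LYP/6-31G(d)//B3LYP-D3(BJ)/def2-SVP, in electronic energy in the gas phase, raises the barrier, counted from the reactant at its lowest located minimum, by 1.4 kcal/mol.

B: And for the second single point?

A: Going from B3LYP-D3(BJ)/def2-SVP to M06-2X/6-311+G(d,p)//B3LYP-D3(BJ)/def2-SVP, in electronic energy in the gas phase, raises the barrier, counted from the reactant at its lowest located minimum, by 4.9 kcal/mol. Outside that comparison, ωB97M-V/def2-TZVP, which benchmarks usually find more accurate, gives this step a barrier of 19.1 kcal/mol and a reaction energy of -1.5 kcal/mol on the same geometries. By experiment this kind of rearrangement runs downhill, even where a calculation makes it uphill: in solution, propargylic sulfenates as a rule turn wholly into the allenyl sulfoxides.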